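Problem. Allene and isocyanic acid combine across one carbon-carbon double bond and the carbon-oxygen double bond: `C=[C:3]=[CH2:6].N=[C:7]=[O:8]>>[H]/N=[C:7]1/[O:8][CH2:6][C:3]1=C`. How high is the barrier, and does the transition state sit nearer the reactant side or the product side in its bonding? The convention for the answer is this: what follows is electronic energy at B3LYP-D3/TZVP in the gas phase wherever nothing else is named, with each barrier counted from the separate reactants, each as the data set optimised it on its own. The RGD1 data set reports no path followed from this saddle point at a DFT level; it assigned the saddle point to this reaction with a trained classifier; the energies, at B3LYP-D3/TZVP, are the set's own, and the bond orders and charges are ours, at B3LYP-D3(BJ)/def2-SVP on the set's geometries.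

Solution. Read the structures first. In `C=[C:3]=[CH2:6]` the central carbon C3 holds two double bonds, one of them to the methylene carbon C6. In `N=[C:7]=[O:8]` the carbon C7 sits between nitrogen and O8, doubly bonded to each. The product `[H]/N=[C:7]1/[O:8][CH2:6][C:3]1=C` is a four-membered ring made of C7, O8, C6 and C3. The imine nitrogen hangs outside the ring on C7, and the untouched methylene group hangs outside on C3.

Comparing the two sides gives the bond list. C3-C7 forms and C6-O8 forms. C6-C3 drops to a single bond, and C7-O8 drops to a single bond. The other double bond of each reactant is drawn unchanged. The four reacting atoms make a ring of four at the saddle point.

That leaves three questions: how the two new bonds compare at the saddle point, where the saddle point stands between the two sides, and what the climb costs.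

A note on the bonding numbers before using them: the bond orders are of Wiberg's kind, in the IAO basis and the charges are IAO charges, at B3LYP-D3(BJ)/def2-SVP on the data set's geometries. How close are the bonding atoms? The saddle-point geometry has lengths of 1.80 Å for C3-C7 and 2.17 Å for C6-O8 at the transition state. Which new bond has come further? For the two bond orders, the bond order of C3-C7 at the transition state, 0.53, is larger than that of C6-O8, 0.23. As shares of the whole change, C3-C7 stands at 52% of its change in bond order at the transition state, and C6-O8 stands at 25% of its change in bond order. What about the two double bonds that give way? The calculation gives a C6-C3 bond order of 1.31 and a C7-O8 bond order of 1.47.

Where does that put the saddle point? On average, the two forming bonds have made 38% of their change in bond order on average, and the transition state is early.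

Now the energies. For the forward direction the calculation gives a barrier of 58.2 kcal/mol in electronic energy at B3LYP-D3/TZVP in the gas phase (above the separate reactants, each as the data set optimised it on its own). How do the two sides compare with each other? The calculation gives a reaction energy of 2.2 kcal/mol in electronic energy at B3LYP-D3/TZVP in the gas phase (between the molecules of the two sides, each as the data set optimised it on its own). For ring opening, the way back, it gives a 56.1 kcal/mol reverse barrier in electronic energy at B3LYP-D3/TZVP in the gas phase (above the product as the data set optimised it on its own).

In short: a barrier of 58.2 kcal/mol in electronic energy at B3LYP-D3/TZVP in the gas phase (above the separate reactants, each as the data set optimised it on its own); an early transition state.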